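How far along its path does the saddle point of this step lie, and how does that stand among the steps of its kind?

Good question, and the place to begin is the structures as drawn, with what the reacting atoms carry: `C1CC([C:9]([CH:7]=[C:2]=[O:1])=[O:8])C1.FC(F)(F)[CH:6]=[O:4]>>FC(F)(F)[C@@H:6]1[O:8][C:9](C2CCC2)=[CH:7][C:2](=[O:1])[O:4]1`. On the left stands `[O:1]=[C:2]=[CH:7][C:9](=[O:8])C1CCC1`. Walk along its chain: O1 is double-bonded to C2, C2 is double-bonded to C7, C7 bears one hydrogen and is joined to C9, and C9 is a ketone carbon with O8 as its carbonyl oxygen. C9 also bears a cyclobutyl group, a saturated four-membered ring of carbon atoms. The other molecule is `[O:4]=[CH:6]C(F)(F)F`, trifluoroacetaldehyde. Its C6 is an aldehyde carbon, double-bonded to O4, and it bears one hydrogen and a trifluoromethyl group. The atoms of the chain that take up new bonds are O8 and C2, and they stand at the two ends of the stretch O8, C9, C7, C2. The cyclobutyl group therefore stands on an inner atom of that stretch, and the trifluoromethyl group stands directly on C6.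

The step drawn here, read from left to right, is a [4+2] cycloaddition of an alpha-oxoketene with a carbonyl compound to a 1,3-dioxin-4-one.

Now let us count the changes, one bond at a time. Two bonds form: O8-C6 and C2-O4. The ketone oxygen O8 closes onto the aldehyde carbon C6, and the aldehyde oxygen O4 closes onto the ketene carbon C2. No bond breaks in the drawing, but several change their drawn order. C6-O4 drops to a single bond. O8-C9 drops to a single bond. C7-C2 drops to a single bond. C9-C7 rises to a double bond.

The product is `[O:1]=[C:2]1[CH:7]=[C:9](C2CCC2)[O:8][C@@H:6](C(F)(F)F)[O:4]1`, and it holds a six-membered ring with two oxygen atoms in it. Go round that ring: C6, O8, C9, C7, C2, O4, and back to C6. C6 now stands between the ring oxygens O8 and O4, and it still bears its hydrogen and the trifluoromethyl group. C9 keeps the cyclobutyl group and is double-bonded to C7, which keeps its hydrogen. C2 carries O1 as a carbonyl oxygen outside the ring.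

A bond's progress is the share made of its change in Wiberg bond order from end to end of the path; the energies, electronic, in the gas phase, at B3LYP-D3(BJ)/def2-SVP, count from the complex of the two partners. 6.3 kcal/mol up to the saddle point, -25.4 kcal/mol from end to end of the path. The saddle point in numbers: O8-C6 2.00 Å (bond order 0.27) and C2-O4 2.14 Å (bond order 0.17). There the two forming bonds have come 22% of their way on the mean; in its class, 179 steps computed alike, the median is 23% and eight of ten lie between 17% and 31%: this step lies inside that span. Of these steps the half with a reaction energy of -23.6 kcal/mol or under has its saddle points at a median of 21%, the other half at 26%: in this class the bonds have come less far at the saddle points of the more downhill steps; this step is of the more downhill half. Three classes computed alike, in the order of their median reaction energies, each with that median and with the median of how far the bonds have come at its saddle points: a 1,3-dipolar cycloaddition of a nitrile sulfide to an alkene, 789 steps: -35.1 kcal/mol, 27%; this step's class, 179 steps: -23.6 kcal/mol, 23%; a selenoxide syn elimination, 78 steps: -6.5 kcal/mol, 46%. Within 8 points of the median of this step's class: there lie eight of ten or more of its steps, and so much a next step of the class has to allow for; less far the more downhill that next step is. At the more reliable ωB97M-V/def2-TZVP the median reaction energy for the 1,3-dipolar cycloaddition of a nitrile sulfide to an alkene would be about -45 kcal/mol in place of -35.1 kcal/mol.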